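`C1CCC([CH2:6]/[CH:7]=[CH:3]\[CH:5]=[CH:10]/[CH:8]=[CH2:4])C1`

Notes to self. C6 is a saturated carbon carrying H6 and the cyclopentyl ring, and it sits next to C7, where a conjugated triene begins. The chain runs C7, C3, C5, C10, C8, C4 and ends in a bare methylene at C4.

As drawn: `C1CCC([CH2:6]/[CH:7]=[CH:3]\[CH:5]=[CH:10]/[CH:8]=[CH2:4])C1>>C1CCC(\[CH:6]=[CH:7]/[CH:3]=[CH:5]\[CH:10]=[CH:8]/[CH3:4])C1`

As drawn, from left to right, this step is a [1,7]-sigmatropic hydrogen shift.

H6-C4 forms and H6-C6 breaks. C6-C7 rises to a double bond, C3-C5 rises to a double bond and C10-C8 rises to a double bond. C7-C3 drops to a single bond, C5-C10 drops to a single bond and C8-C4 drops to a single bond. The product has a methyl group at C4 and the ring on the double-bonded C6.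

The forecaster pictured the cis double bonds letting the chain coil into a helix that brings C4 close to H6. It expected a concerted migration with conjugation kept throughout and no diradical character. It judged that the cyclopentyl ring would not change the nature of the step.

For the energy of the two sides, the forecaster mistakenly argued that both ends of the triene would become more substituted, when only the end that gains the methyl group does. It expected this gain and full conjugation to favour the product. It thought the methyl and cyclopentyl groups would come close along the curved chain and give part of that gain back. It concluded that the product would still end up below the reactant.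

Unless something else is named, an energy here is an electronic energy at ωB97M-V/def2-TZVP on geometries from B3LYP-D3(BJ)/def2-SVP in the gas phase, and a barrier is counted from the reactant at its lowest located minimum.

Now the height of the saddle point. The calculation finds a barrier in electronic energy above the reactant at its lowest located minimum at ωB97M-V/def2-TZVP//B3LYP-D3(BJ)/def2-SVP in the gas phase that comes to 28.1 kcal/mol. The blind forecast of 24.0 kcal/mol for the barrier in electronic energy above the reactant at its lowest located minimum at ωB97M-V/def2-TZVP//B3LYP-D3(BJ)/def2-SVP in the gas phase was 4.1 kcal/mol too low.

Going through the kinds of energy, the first stop is a barrier in electronic energy with zero-point energy above the reactant at its lowest located minimum at ωB97M-V/def2-TZVP//B3LYP-D3(BJ)/def2-SVP in the gas phase that comes to 25.6 kcal/mol. The second stop is a barrier in enthalpy above the reactant at its lowest located minimum at ωB97M-V/def2-TZVP//B3LYP-D3(BJ)/def2-SVP in the gas phase that comes to 24.6 kcal/mol. The third stop is a barrier in free energy (harmonic, 1 atm) above the reactant at its lowest located minimum at ωB97M-V/def2-TZVP//B3LYP-D3(BJ)/def2-SVP in the gas phase that comes to 28.2 kcal/mol. Going from electronic energy to free energy (harmonic, 1 atm) at B3LYP-D3(BJ)/def2-SVP in the gas phase moves the barrier, counted from the reactant at its lowest located minimum, by 0.1 kcal/mol, which counts as about the same. With the low modes treated after Grimme, the figure is a barrier in free energy (low modes after Grimme, 1 atm) above the reactant at its lowest located minimum at ωB97M-V/def2-TZVP//B3LYP-D3(BJ)/def2-SVP in the gas phase that comes to 27.2 kcal/mol.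

A standard state for the free energy of dissolved species fixes the concentration of each species at unit molarity. On that footing the harmonic treatment brings a barrier in free energy (harmonic, 1 M) above the reactant at its lowest located minimum at ωB97M-V/def2-TZVP//B3LYP-D3(BJ)/def2-SVP in the gas phase that comes to 28.2 kcal/mol. Its partner is a barrier in free energy (low modes after Grimme, 1 M) above the reactant at its lowest located minimum at ωB97M-V/def2-TZVP//B3LYP-D3(BJ)/def2-SVP in the gas phase that comes to 27.2 kcal/mol.

Every count so far starts at the reactant's lowest minimum. The other starting point is the minimum at the reactant end of the path, which brings a barrier in electronic energy above the minimum at the reactant end of the path at ωB97M-V/def2-TZVP//B3LYP-D3(BJ)/def2-SVP in the gas phase that comes to 20.4 kcal/mol.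

Now where the step leads. The step ends with a -5.6 kcal/mol reaction energy in electronic energy between the minima at the two ends of the path at ωB97M-V/def2-TZVP//B3LYP-D3(BJ)/def2-SVP in the gas phase. The geometry level has a -4.9 kcal/mol reaction energy in electronic energy between the minima at the two ends of the path at B3LYP-D3(BJ)/def2-SVP in the gas phase. Next comes a -1.3 kcal/mol reaction energy in electronic energy between the separate, relaxed molecules of the two sides at ωB97M-V/def2-TZVP//B3LYP-D3(BJ)/def2-SVP in the gas phase. The blind forecast of -3.5 kcal/mol for the reaction energy in electronic energy between the separate, relaxed molecules of the two sides at ωB97M-V/def2-TZVP//B3LYP-D3(BJ)/def2-SVP in the gas phase was 2.2 kcal/mol too low.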